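Which bonds have to be made and broken in the step `COC(=O)[N-:1][N+:6](C)=[CH2:4].C[Se][CH:5]=[CH2:3]>>COC(=O)[N:1]1[N:6](C)[CH2:4][CH2:3][C@H:5]1[Se]C`, and what stands on each of its two sides? As drawn, from left to right, this step is a 1,3-dipolar cycloaddition of an azomethine imine to an alkene.

C4-C3 and N1-C5 are the two bonds to be made. C4-C3 joins the two methylene ends of the partners, and N1-C5 joins the anionic nitrogen to the alkene carbon that bears selenium. No pair of atoms comes apart as drawn: C4-N6 drops to a single bond, and C3-C5 drops to a single bond.

The left side holds two molecules. In the azomethine imine `COC(=O)[N-:1][N+:6](C)=[CH2:4]`, N1 carries the formal negative charge and a methoxycarbonyl group, N6 carries the formal positive charge and a methyl group, and C4 is a methylene end. In the alkene `C[Se][CH:5]=[CH2:3]`, C3 is a methylene end and C5 is a carbon with one hydrogen and a methylseleno group.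

The right side holds one molecule, `COC(=O)[N:1]1[N:6](C)[CH2:4][CH2:3][C@H:5]1[Se]C`, with no formal charge on N1 or N6. Its skeleton is a saturated five-membered ring with two neighbouring nitrogen atoms. C5 is a stereocentre in this molecule, drawn as one configuration.

Both reaction energies are taken between the separate, relaxed molecules of the two sides, the reactant side's energy being taken off the product side's; everything here is at B3LYP-D3(BJ)/def2-SVP in the gas phase, the geometries and harmonic frequencies too; the class is one in which two molecules become one; free energies are for ideal gases at 298.15 K, each species at 1 atm. A correction of +18.1 kcal/mol leads from this step's reaction energy of -52.3 kcal/mol in electronic energy to -34.2 kcal/mol in free energy. Two molecules end as one, so free motion has turned into vibration: the entropy term alone comes to +14.3 kcal/mol; zero-point energy and thermal enthalpy make up the other +3.8 kcal/mol of the correction. Whatever the class, over 22,021 computed steps in which two molecules become one, the largest with 28 non-hydrogen atoms, the middle one of the corrections is +18.1 kcal/mol; four in five stay between +16.1 kcal/mol and +19.7 kcal/mol; for a similar step of a class not counted here: add 18.1 kcal/mol to its electronic reaction energy; margin 2.0 kcal/mol. That margin comes from the classes counted, most of them cycloadditions, and does not hold for every class: many steps that join two molecules add only about 15 kcal/mol. +18.7 kcal/mol is the median correction of 238 counted steps of this one class; four in five of them lie from +17.7 kcal/mol to +19.7 kcal/mol; this step's own correction lies inside that range. The reaction energy in free energy of a further step of this class is estimated by its electronic reaction energy plus 18.7 kcal/mol, the margin being 1.0 kcal/mol, that range's farthest reach from its median; what the margin covers is the correction's spread, not the error of a reaction energy. On this step the rule by the count of molecules gives -34.2 kcal/mol, which is the computed value to the tenth. By the class's rule the estimate is -52.3 kcal/mol plus 18.7 kcal/mol, or -33.6 kcal/mol: a gap of 0.6 kcal/mol to the computed -34.2 kcal/mol, inside that rule's margin of 1.0 kcal/mol; on this step the rule by the count of molecules is the closer of the two.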